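Start with the bonds that have to be made and broken in `O=C(C(F)(F)F)[C:8]([CH:6]=[CH2:2])=[N+:5]=[N-:7]>>O=C(C(F)(F)F)[C:8]1=[CH:6][CH2:2][N:7]=[N:5]1`. C2-N7 forms, and it is the one new bond of the step. C2-C6 drops to a single bond. C6-C8 rises to a double bond, and N5-C8 drops to a single bond. Does anything leave? No: every atom on the left stands on the right as well, so this is a ring closure inside one molecule.

What do you have on the left? Read along the chain. C2 is a methylene end, joined by a double bond to C6, which carries one hydrogen. C6 is bonded to C8, and C8 holds two groups: the trifluoroacetyl group and the diazo group. In the diazo group, N5 is the nitrogen on C8 and N7 is the outer nitrogen. As drawn, N5 bears a formal plus charge and N7 a formal minus charge.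

Now count the atoms from one end of that chain to the other: C2, C6, C8, N5, N7. That makes five atoms, so a bond between the two ends closes a five-membered ring.

What does the right side look like? The ring bears no formal charges. C2 keeps its two hydrogens and is now a saturated ring carbon bonded to N7. N5-N7 is drawn as a double bond on both sides of the arrow. C8 is the ring carbon that holds the trifluoroacetyl group, and the bonds of that group are drawn the same on both sides.

How high is the barrier to that ring closure?

Energies are electronic, at B3LYP-D3(BJ)/def2-SVP; the barrier is counted from the minimum at the reactant end of the path; each number in a solvent rests on single points at the gas-phase geometries and is set against the gas phase; 0.5 kcal/mol or less counts as about the same. In the calculation, the ring closure has a barrier of 29.1 kcal/mol in the gas phase. Acetonitrile lowers the barrier by 1.0 kcal/mol in the conductor-like model and lowers it by 1.9 kcal/mol in SMD. Toluene lowers the barrier by 0.5 kcal/mol in the conductor-like model and lowers it by 1.1 kcal/mol in SMD: the first counts as about the same as in the gas phase. Acetonitrile and toluene leave the barrier about where the other does, 0.5 kcal/mol apart, both in the conductor-like model. Charges are IAO charges. The labelled atoms are C2 and C6 of the vinyl group, C8 that holds the trifluoroacetyl group, and N5 and N7 of the diazo group; at them C2-N7 forms, C2-C6 and N5-C8 drop to single bonds and C6-C8 rises to a double bond. Signs aside, the labelled atoms bear 0.31 e less charge at the transition state than at the reactant end of the path. In every 100 steps computed alike whose labelled atoms bear over 0.10 e less charge, signs aside, at the transition state, acetonitrile in the conductor-like model lowers the barrier in 31, raises it in 34 and leaves it about the same in 35: this step belongs to the 31 with the lower barrier; in SMD acetonitrile lowers this step's barrier.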